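Which bonds have to be made and which are lost in `C/[CH:9]=[CH:3]/[CH:1]=[CH:4]/C.C1CC[C:6](=[S:5])C1>>C[C@@H:9]1[CH:3]=[CH:1][C@H:4](C)[S:5][C:6]12CCCC2`, and what does the drawing place at each reacting atom?

As drawn, from left to right, this step is a hetero-Diels-Alder reaction of a diene with a thiocarbonyl compound.

C9-C6 and C4-S5 are the two bonds to be made. No atom leaves its partner. C6-S5 drops to a single bond, C9-C3 and C1-C4 each drop to a single bond, and C3-C1 rises to a double bond. The diene is a hexadiene: four carbons in a row, C9, C3, C1 and C4, with a methyl group on each end of the row and both double bonds drawn trans. C9 and C4 each carry one hydrogen beside that methyl group, and C3 and C1 carry one hydrogen each. The other molecule is cyclopentanethione, a five-membered carbon ring. Its carbon C6 has no hydrogen, two ring methylene groups as neighbours and the sulfur S5, which has no further neighbour. The product holds a six-membered ring with one sulfur atom and one carbon-carbon double bond, joined at a single spiro carbon to the five-membered carbon ring. That spiro carbon is C6, and the new ring runs C9, C3, C1, C4, S5, C6. C9 and C4 are drawn there with defined configurations.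

The geometries come from B3LYP-D3(BJ)/def2-SVP and stay the same at both levels; the comparison is of electronic energies in the gas phase; a reaction energy is the difference between the separate, relaxed molecules of the two sides.

This step's reaction energy is -19.4 kcal/mol at B3LYP/def2-SVP and -33.0 kcal/mol at B3LYP-D3(BJ)/def2-SVP: the reaction energy shifts by -13.6 kcal/mol.

For this class (160 counted steps), shifts run from -14.2 kcal/mol to -7.9 kcal/mol in eight cases of ten, with a median of -11.5 kcal/mol; this step is among those counted and lies inside that span.

On a further step of the class, the estimate of the reaction energy at B3LYP-D3(BJ)/def2-SVP is the value at B3LYP/def2-SVP less 11.5 kcal/mol, usually to within 3.6 kcal/mol, as far as that span reaches from the median; that margin is on the change of level alone.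

Worked on this step, -19.4 kcal/mol less 11.5 kcal/mol makes -30.9 kcal/mol; the calculation at B3LYP-D3(BJ)/def2-SVP has -33.0 kcal/mol; the two values lie 2.1 kcal/mol apart, inside the margin; the rule aside, 13.6 kcal/mol separates the value at B3LYP/def2-SVP from the value at B3LYP-D3(BJ)/def2-SVP.

How often such an estimate holds was counted on some computed cases of the class; for further cases it may hold less often.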